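What happens to the barrier of this cycloaddition when the group on the alkyne is changed from the benzyl chain to the isopropoxy chain?

Let us start with the drawings, one member at a time. The benzyl member is `[CH:3]#[N+:5][CH2-:9].c1ccc(CC[C:6]#[CH:4])cc1>>c1ccc(CC[C:6]2=[CH:4][CH2:9][N:5]=[CH:3]2)cc1`, and the isopropoxy member is `[CH:3]#[N+:5][CH2-:9].CC(C)OC[C:6]#[CH:4]>>CC(C)OC[C:6]1=[CH:4][CH2:9][N:5]=[CH:3]1`. The partner `[CH:3]#[N+:5][CH2-:9]` is the same in both. Its C3 carries one hydrogen and is triple-bonded to N5, and C9 is the methylene end on N5. On the alkyne, C4 is the terminal carbon and C6 is the internal one. Two bonds form, C3-C6 and C9-C4. The product `C1=NCC=C1CCc1ccccc1` has a five-membered ring.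

Now look at what is varied. The group sits on C6, an atom that gains a bond. The atom joined to C6 is a methylene carbon in both members. The atom beyond it is another methylene carbon in the benzyl member, with the phenyl ring attached, and an ether oxygen in the isopropoxy member.

The forecaster expected neither group to be conjugated with the triple bond. The forecaster reasoned that the ether oxygen would withdraw inductively and leave the alkyne slightly poorer in electrons. It reasoned that the dipole would donate into the alkyne, so a poorer alkyne should be reached a little more easily. The alkyl chain of the benzyl member was expected to donate weakly and push the other way. The forecaster reasoned that the methylene spacer would damp these effects, leaving a gap with the isopropoxy member lower.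

What follows is electronic energy at ωB97M-V/def2-TZVP on geometries from B3LYP-D3(BJ)/def2-SVP in the gas phase wherever nothing else is named, with each barrier counted from the separated molecules. The blind forecast that the isopropoxy member would have the lower barrier holds: the barrier in electronic energy above the separated molecules at ωB97M-V/def2-TZVP//B3LYP-D3(BJ)/def2-SVP in the gas phase for the isopropoxy member, 6.9 kcal/mol, is lower than that for the benzyl member, 8.0 kcal/mol. On the size of the gap, the blind forecast of 1.0 kcal/mol for the gap by which the isopropoxy member would lie below the other, both barriers taken in electronic energy above the separated molecules at ωB97M-V/def2-TZVP//B3LYP-D3(BJ)/def2-SVP in the gas phase, came out 0.1 kcal/mol too small, which counts as a hit. Set side by side, the barrier in electronic energy above the separated molecules at ωB97M-V/def2-TZVP//B3LYP-D3(BJ)/def2-SVP in the gas phase of the isopropoxy member lies 1.1 kcal/mol below that of the benzyl member.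

Now we can turn to the transition states, member by member. The charges are IAO charges and the bond orders are of Wiberg's kind, in the IAO basis, at B3LYP-D3(BJ)/def2-SVP. C3-C6 forms at the carbon that bears the varied group, and C9-C4 forms at the terminal carbon. At the transition state of the benzyl member, C9-C4 and C3-C6 are about equally far along. The transition state is early in both members. The two members are about the same in the mean share of their change in bond order that the two forming bonds have made, the charge on C9, the charge on C6, the charge on C4 and the synchronicity, all at the transition state.

Next, look at C3, the dipole carbon that bonds to C6: the charge on C3 at the transition state of the isopropoxy member, -0.14 e, is more negative than that at the transition state of the benzyl member, -0.11 e.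

As for where the step ends, the reaction energy in electronic energy between the separate, relaxed molecules of the two sides at ωB97M-V/def2-TZVP//B3LYP-D3(BJ)/def2-SVP in the gas phase for the benzyl member, -95.5 kcal/mol, and that for the isopropoxy member, -96.5 kcal/mol, are about the same. Finally, for the level that supplied the geometries, the barrier in electronic energy above the separated molecules at B3LYP-D3(BJ)/def2-SVP in the gas phase for the benzyl member, 5.4 kcal/mol, and that for the isopropoxy member, 4.7 kcal/mol, are about the same.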